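The forecaster thought of a closing ring on seeing `COc1cccc([C:8]#[N+:1][O-:6])c1.N#C[C:9]#[C:5]C#N>>COc1cccc(-[c:8]2[n:1][o:6][c:5](C#N)[c:9]2C#N)c1`. As drawn, from left to right, this step is a 1,3-dipolar cycloaddition of a nitrile oxide to an alkyne. Partner A is `COc1cccc([C:8]#[N+:1][O-:6])c1`, which bears N1, O6 and C8, and partner B is `N#C[C:9]#[C:5]C#N`, which bears C5 and C9.

What must change? As drawn, C8 and N1 share a triple bond, C9 and C5 share another, and N1 is joined to O6. O6 bears the formal negative charge and N1 the formal positive one. Each of C5 and C9 carries a cyano group, and the aryl ring on C8 carries a methoxy group. The new bonds are C8-C9 and O6-C5, and the product ring holds C8, N1, O6, C5 and C9.

Where on the path should the transition state lie? The forecaster reasoned that two strong sigma bonds would replace two pi bonds, and that this would make the step strongly exothermic. It expected an early transition state, with both forming bonds still long.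

How high should the barrier be? The forecaster reasoned that the two cyano groups would make partner B very electron-poor, with a low-lying empty pi orbital. That orbital should interact strongly with the filled orbital of partner A. The aryl ring with its methoxy donor should raise that filled orbital somewhat. This match should ease the climb. Counting from the complex should add a little, since contacts between the partners should stabilise that complex.

How long should the forming bonds be? The forecaster reasoned that any imbalance would have to come from partner A. The forecaster mistook that partner's carbon end for the more nucleophilic end toward partner B, with the larger coefficient in the filled orbital, but in a nitrile oxide that end is the oxygen. The forecaster expected C8-C9 to be noticeably shorter than O6-C5, with both still beyond bonding distance.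

Now the energies. Unless something else is named, an energy here is an electronic energy at ωB97M-V/def2-TZVP on geometries from B3LYP-D3(BJ)/def2-SVP in the gas phase and a barrier is counted from the complex of the two partners. Across the whole step the calculation finds a reaction energy of -77.4 kcal/mol at ωB97M-V/def2-TZVP//B3LYP-D3(BJ)/def2-SVP in the gas phase, in electronic energy, between the minima at the two ends of the path. The saddle point carries a single imaginary frequency of 392i cm-1, and the path runs in one stage. The 16.0 kcal/mol of electronic energy to distort partner A, the 11.2 kcal/mol of electronic energy to distort partner B and the electronic interaction energy of -20.9 kcal/mol between them add up to the barrier of 6.3 kcal/mol in electronic energy above the separated molecules at B3LYP-D3(BJ)/def2-SVP in the gas phase. Of the two distortions, the electronic distortion energy of partner B at B3LYP-D3(BJ)/def2-SVP in the gas phase, 11.2 kcal/mol, is smaller than that of partner A, 16.0 kcal/mol. The calculation puts the climb of the step at a barrier of 14.9 kcal/mol at ωB97M-V/def2-TZVP//B3LYP-D3(BJ)/def2-SVP in the gas phase, in electronic energy, above the complex of the two partners. The blind forecast of 11.5 kcal/mol for the barrier in electronic energy above the complex of the two partners at ωB97M-V/def2-TZVP//B3LYP-D3(BJ)/def2-SVP in the gas phase proved 3.4 kcal/mol too low.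

Next, the geometry of the saddle point. The optimised structure has a C8-C9 distance of 2.27 Å at the transition state, on its way to a C8-C9 distance of 1.45 Å at the product end of the path. The blind forecast of 2.18 Å for C8-C9 at the transition state proved 0.09 Å too short, which counts as a hit. The second new bond appears as an O6-C5 distance of 2.15 Å, on its way to an O6-C5 distance of 1.34 Å at the product end of the path. On this bond, the blind forecast of 2.38 Å for O6-C5 at the transition state proved 0.23 Å too long. The guess that C8-C9 would be noticeably shorter than O6-C5 did not hold, since O6-C5 is the shorter at the transition state.

How far has the electronic change gone at that point? By bond order is meant the Wiberg bond order in the IAO basis, by charge the IAO charge, at B3LYP-D3(BJ)/def2-SVP. Between the partners, partner A has given up 0.17 e of charge at the transition state, and partner B has taken up 0.17 e of charge at the transition state. The oxygen end of the dipole shows -0.37 e on O6 at the reactant end of the path and -0.26 e on O6 at the transition state. The carbon end shows 0.00 e on C8 at the reactant end of the path and 0.07 e on C8 at the transition state. In the motion across the saddle point, C8-C9 makes up 62% of the stretching of the two forming bonds in the imaginary mode, and O6-C5 makes up 38% of the stretching of the two forming bonds in the imaginary mode. The new bonds appear as C8-C9 with a bond order of 0.25 at the transition state and O6-C5 with a bond order of 0.25. Among the bonds already present in the partners stand N1-O6 with a bond order of 1.41, C8-N1 with a bond order of 2.10 and C9-C5 with a bond order of 2.26. On average the two forming bonds stand at 21% of their change in bond order. The blind forecast that the transition state would be early holds: the transition state is early.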